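Before any number, what do the drawn structures say? In `CC(=O)/[CH:7]=[N+:3](/C)[O-:4]` the carbon C7 carries an acetyl group and is double-bonded to N3; N3 bears a methyl group and a formal positive charge, and its neighbour O4 bears the formal negative charge. In `O=[N+]([O-])[CH:5]=[CH2:1]` the nitro group sits on C5, while C1 is an unsubstituted methylene end. The product `CC(=O)[C@@H:7]1[N:3](C)[O:4][C@H:5]([N+](=O)[O-])[CH2:1]1` is a five-membered ring holding one nitrogen and one oxygen side by side.

Which bonds have to change to get there? C7-C1 forms and O4-C5 forms. C7-N3 drops to a single bond, and C1-C5 drops to a single bond as well. So the oxygen ends up on the carbon that bears the nitro group, and the acetyl-bearing carbon ends up on the methylene end. At the saddle point the reacting atoms make a ring of five, and the located approach is exo, with the acetyl carbonyl group s-trans to the reacting C7-N3 double bond.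

A sceptic asks next where that saddle point comes from. It, and the minima on both sides of it, were optimised at B3LYP-D3(BJ)/def2-SVP in the gas phase; every other level named below is a single point on those same structures. One convention is needed before an energy is quoted: unless something else is named, an energy here is an electronic energy at B3LYP-D3(BJ)/def2-SVP in the gas phase, and a barrier is counted from the separated molecules.

How high is the barrier at the level that found the geometry? The optimisation itself yields a barrier of 4.0 kcal/mol in electronic energy above the separated molecules at B3LYP-D3(BJ)/def2-SVP in the gas phase. Is that number a property of the reaction, or of the level? That can only be asked level by level. With the basis set kept, the second name on the list returns a barrier of 2.3 kcal/mol in electronic energy above the separated molecules at PBE0-D3(BJ)/def2-SVP//B3LYP-D3(BJ)/def2-SVP in the gas phase. What does the triple-zeta companion say? Here one finds a barrier of 7.1 kcal/mol in electronic energy above the separated molecules at PBE0-D3(BJ)/def2-TZVP//B3LYP-D3(BJ)/def2-SVP in the gas phase. Then the third family of levels, first with the basis set of the geometry: a barrier of 5.8 kcal/mol in electronic energy above the separated molecules at ωB97X-D/def2-SVP//B3LYP-D3(BJ)/def2-SVP in the gas phase is the result. Its companion level gives a barrier of 8.9 kcal/mol in electronic energy above the separated molecules at ωB97X-D/6-311+G(d,p)//B3LYP-D3(BJ)/def2-SVP in the gas phase.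

What about the energy of the whole step? The geometry's own level has a -31.6 kcal/mol reaction energy in electronic energy between the separate, relaxed molecules of the two sides at B3LYP-D3(BJ)/def2-SVP in the gas phase. The single points supply a -39.0 kcal/mol reaction energy in electronic energy between the separate, relaxed molecules of the two sides at PBE0-D3(BJ)/def2-SVP//B3LYP-D3(BJ)/def2-SVP in the gas phase and a -33.1 kcal/mol reaction energy in electronic energy between the separate, relaxed molecules of the two sides at PBE0-D3(BJ)/def2-TZVP//B3LYP-D3(BJ)/def2-SVP in the gas phase. The remaining two supply a -39.2 kcal/mol reaction energy in electronic energy between the separate, relaxed molecules of the two sides at ωB97X-D/def2-SVP//B3LYP-D3(BJ)/def2-SVP in the gas phase and a -34.0 kcal/mol reaction energy in electronic energy between the separate, relaxed molecules of the two sides at ωB97X-D/6-311+G(d,p)//B3LYP-D3(BJ)/def2-SVP in the gas phase.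

How does each barrier stand against that of the geometry's own level? In the same order of levels, going from B3LYP-D3(BJ)/def2-SVP to PBE0-D3(BJ)/def2-SVP//B3LYP-D3(BJ)/def2-SVP, in electronic energy in the gas phase, lowers the barrier, counted from the separated molecules, by 1.8 kcal/mol. Going from B3LYP-D3(BJ)/def2-SVP to PBE0-D3(BJ)/def2-TZVP//B3LYP-D3(BJ)/def2-SVP, in electronic energy in the gas phase, raises the barrier, counted from the separated molecules, by 3.1 kcal/mol. Going from B3LYP-D3(BJ)/def2-SVP to ωB97X-D/def2-SVP//B3LYP-D3(BJ)/def2-SVP, in electronic energy in the gas phase, raises the barrier, counted from the separated molecules, by 1.8 kcal/mol. Going from B3LYP-D3(BJ)/def2-SVP to ωB97X-D/6-311+G(d,p)//B3LYP-D3(BJ)/def2-SVP, in electronic energy in the gas phase, raises the barrier, counted from the separated molecules, by 4.9 kcal/mol.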